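Let us start with what the two paths share. Both leave from one structure, and we put it on the whiteboard with its labels: `C=[C:3]([C:2](C)=O)/[CH:5]=[CH:1]\O`. Reading along it, C3 carries a methylene end and an acetyl group, attached through the carbonyl carbon C2. C3 also carries a two-carbon arm, C5 and then C1, with a double bond between those two and a hydroxyl group on C1.

Now we write the change for path 1, `C=[C:3]([C:2](C)=O)/[CH:5]=[CH:1]\O>>C=[C:3]=[CH:5][C@H:1](O)[C:2](C)=O`, and beneath it the change for path 2, `C=[C:3]([C:2](C)=O)/[CH:5]=[CH:1]\O>>C=[C:3]=[CH:5][CH:1](O)[C:2](C)=O`. The two paths are one and the same reaction, which gives both enantiomers of the product, and any gap between their numbers comes only from the shapes of the structures computed, not from the stereo mark drawn. We compare the labels line by line. On each path the acetyl group moves from C3 to C1, at the other end of the arm. C2-C1 forms and C2-C3 breaks. C3-C5 rises to a double bond and C1-C5 drops to a single bond. The methylene carbon, C3 and C5 now make up an allene, and C1 holds the hydroxyl group and the acetyl group.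

The list of bonds is the same on both paths, and the drawings of the ends differ only in a stereo mark. Path 1 ends at `C=[C:3]=[CH:5][C@H:1](O)[C:2](C)=O`, with the configuration at C1 written out. Path 2 ends at `C=[C:3]=[CH:5][CH:1](O)[C:2](C)=O`, with the configuration at C1 left open. The atoms are joined in the same way in the two drawings.

That leaves us several questions for the board. How high is the saddle point on each path? Does one computed path lie lower than the other? What do the two bonds at C2 do at the transition state, and where along each path does that point stand?

We begin with the shape. On each path the reacting atoms C2, C3, C5 and C1 form a ring of four atoms at the transition state.

We need our conventions in place next, and we state them once: the level is ωB97M-V/def2-TZVP//B3LYP-D3(BJ)/def2-SVP in the gas phase and the energies are given in electronic energy, unless something else is named; a barrier is counted from the minimum at the reactant end of the path. For the bonds we add one more: by bond order is meant the Wiberg bond order in the IAO basis, by charge the IAO charge, at B3LYP-D3(BJ)/def2-SVP.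

With that agreed, we write the two heights next to each other: the barrier in electronic energy above the minimum at the reactant end of the path at ωB97M-V/def2-TZVP//B3LYP-D3(BJ)/def2-SVP in the gas phase on path 1, 84.1 kcal/mol, and that on path 2, 84.1 kcal/mol, are about the same. We put the gap beneath them, where the barrier in electronic energy above the minimum at the reactant end of the path at ωB97M-V/def2-TZVP//B3LYP-D3(BJ)/def2-SVP in the gas phase of path 2 and that of path 1 lie 0.0 kcal/mol apart, which counts as about the same. Is there a fork to call? Path 1 and path 2 are the same reaction, so there is no winner to name.

And the product end of each path? Path 1 comes to a reaction energy on path 1 of 19.9 kcal/mol in electronic energy between the minima at the two ends of the path at ωB97M-V/def2-TZVP//B3LYP-D3(BJ)/def2-SVP in the gas phase. Path 2 shows a reaction energy on path 2 of 19.9 kcal/mol in electronic energy between the minima at the two ends of the path at ωB97M-V/def2-TZVP//B3LYP-D3(BJ)/def2-SVP in the gas phase. Side by side, the reaction energy in electronic energy between the minima at the two ends of the path at ωB97M-V/def2-TZVP//B3LYP-D3(BJ)/def2-SVP in the gas phase on path 1, 19.9 kcal/mol, and that on path 2, 19.9 kcal/mol, are about the same.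

Now we look inside the saddle point, at C2 and its two neighbours in the ring, and we lay the paths over each other: the two paths are about the same in the share of its change in bond order that C2-C1 has made, the share of its change in bond order that C2-C3 has made, the charge on C2, the charge on C3 and the charge on C1, all at the transition state. Then we take each path alone. Which bond at C2 has come further on path 1? C2-C3 and C2-C1 are about equally far along at the transition state of path 1. We ask the same of path 2, and C2-C3 and C2-C1 are about equally far along at the transition state of path 2. Where along the path does the saddle point stand? The transition state is central in both paths.

One entry remains for the board, the barrier from the calculation that built the geometries. Path 1 has a barrier of 87.1 kcal/mol in electronic energy above the minimum at the reactant end of the path at B3LYP-D3(BJ)/def2-SVP in the gas phase on path 1. Path 2 shows a barrier of 87.1 kcal/mol in electronic energy above the minimum at the reactant end of the path at B3LYP-D3(BJ)/def2-SVP in the gas phase on path 2.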